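We start from the bonds to be made and those whose order changes, and for that the step goes on the board as drawn: `CCC(=O)[N-:7][N+:8](C)=[CH2:2].N#CC[CH:3]=[CH2:1]>>CCC(=O)[N:7]1[N:8](C)[CH2:2][CH2:1][C@H:3]1CC#N`. C2-C1 and N7-C3 are the two bonds that form. C2-N8 drops to a single bond, and C1-C3 drops to a single bond as well. As drawn, from left to right, this step is a 1,3-dipolar cycloaddition of an azomethine imine to an alkene.

Let us walk round the two partners in turn. One partner is `CCC(=O)[N-:7][N+:8](C)=[CH2:2]`. N7 carries the negative formal charge and is bonded to a carbonyl group that bears an ethyl chain. N8 carries the positive formal charge and holds a methyl group. C2 is a methylene end, doubly bonded to N8. The other partner is `N#CC[CH:3]=[CH2:1]`. C1 is the methylene end of its double bond, and C3 is the carbon of that double bond that bears the cyanomethyl group. So C2 pairs with C1, and N7 pairs with C3.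

The product as drawn is `CCC(=O)[N:7]1[N:8](C)[CH2:2][CH2:1][C@H:3]1CC#N`. The ring in this molecule has five members. It runs through N7, N8, C2, C1 and C3 and back to N7. C3 bears the cyanomethyl group, N7 keeps the carbonyl group and N8 keeps the methyl group. The transition state has the endo shape, with the cyanomethyl group as the reference group.

Two conventions go on the board now. What follows is electronic energy at B3LYP-D3(BJ)/def2-SVP in the gas phase, with each barrier counted from the complex of the two partners, wherever nothing else is named. By bond order is meant the Wiberg bond order in the IAO basis. The path has a single stage.

The pairs to watch are C2 and C1, and N7 and C3. Once 1% of the stretch of the path in which the bonds change lies behind, the electronic energy at B3LYP-D3(BJ)/def2-SVP in the gas phase has come to 3.3 kcal/mol above the complex of the two partners; C2-C1 measures 2.83 Å (bond order 0.05), N7-C3 measures 2.71 Å (0.05).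

Where on this stretch does the transition state lie? The transition state lies at 45% of the stretch of the path in which the bonds change. How high does it stand? The calculation gives a barrier that comes to 10.7 kcal/mol above the complex of the two partners, in electronic energy at B3LYP-D3(BJ)/def2-SVP in the gas phase. Beside it stands a barrier that comes to 15.2 kcal/mol above the complex of the two partners, in electronic energy at ωB97M-V/def2-TZVP//B3LYP-D3(BJ)/def2-SVP in the gas phase. How much of the change in the two forming bonds is made at that transition state? The two forming bonds have made 34% of their change in bond order at the transition state, on average: by that measure (under 40% early, over 60% late) it is early; where it lies on the way, in per cent of the stretch, is another measure.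

Our eyes go back to C2-C1 and N7-C3. Once 100% of the stretch of the path in which the bonds change lies behind, the electronic energy at B3LYP-D3(BJ)/def2-SVP in the gas phase has come to 27.2 kcal/mol below the complex of the two partners; C2-C1 measures 1.55 Å (bond order 0.97), N7-C3 measures 1.63 Å (0.89). From the point at 100% of that stretch the energy has 10.6 kcal/mol yet to fall to the minimum at the product end of the path. The step has a reaction energy that comes to -37.8 kcal/mol between the minima at the two ends of the path, in electronic energy at B3LYP-D3(BJ)/def2-SVP in the gas phase.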